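Which bonds change when this sulfoxide rearranges, and how much does its barrier depend on the way it is computed?

Let us read the structures before anything else, beginning with the groups on and beside the reacting atoms: `C[S@:5](=[O:3])[CH2:4]/[CH:2]=[CH:8]/C(F)(F)F>>C[S:5][O:3][C@H:8](C(F)(F)F)[CH:2]=[CH2:4]`.

The step drawn here, read from left to right, is a [2,3]-sigmatropic rearrangement of an allylic sulfoxide or selenoxide (the Mislow-Evans type).

The reactant, `C[S@:5](=[O:3])[CH2:4]/[CH:2]=[CH:8]/C(F)(F)F`, has a sulfur atom, S5, that carries a methyl group, the oxygen O3 and the methylene carbon C4, and S5 is drawn as a stereocentre. C4 is attached to C2, one end of the double bond C8-C2. That double bond is drawn trans, with C4 on C2 and the trifluoromethyl group on C8. Each of these two alkene carbons also bears one hydrogen. The three carbons form the chain C4, C2, C8, and the trifluoromethyl group stands on the end of that chain that is not bonded to sulfur. Neither the methyl group on S5 nor the trifluoromethyl group has a bond on the list of changes.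

Now the changes. O3 reaches the end of the chain: the bond C8-O3 forms. At the other end, C4-S5 breaks. Along the chain, C8-C2 drops to a single bond and C2-C4 rises to a double bond, while S5-O3 drops to a single bond. At the saddle point the reacting atoms C8, O3, S5, C4 and C2 form a ring of five atoms.

In the product, `[CH2:4]=[CH:2][C@H:8]([O:3][S:5]C)C(F)(F)F`, C8 now bears oxygen and a vinyl group and is drawn as a stereocentre, and the sulfur is joined to its methyl group and to O3.

On geometries from B3LYP-D3(BJ)/def2-SVP throughout: electronic energies in the gas phase, with barriers from the reactant at its lowest located minimum.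

At B3LYP/def2-SVP this step's barrier is 14.0 kcal/mol, at B3LYP-D3(BJ)/def2-SVP 13.1 kcal/mol: a move by -0.9 kcal/mol.

Its class, 114 steps computed alike, has a median of -0.8 kcal/mol for that change, with eight of ten from -1.5 kcal/mol to +0.1 kcal/mol: this step lies inside that span.

What to allow for on a next step of this class computed alike: 0.9 kcal/mol around the barrier at B3LYP/def2-SVP with the class's median added, as in eight of ten or more of these steps.

For this step the sum is 13.2 kcal/mol and the barrier at B3LYP-D3(BJ)/def2-SVP 13.1 kcal/mol: 0.1 kcal/mol apart, within the allowance; taken as it is, the barrier at B3LYP/def2-SVP misses that at B3LYP-D3(BJ)/def2-SVP by 0.9 kcal/mol; this step is one of the 114 steps counted. B3LYP-D3(BJ)/def2-SVP puts this step's barrier too low: on the same geometries ωB97M-V/def2-TZVP gives 25.9 kcal/mol.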